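How high is the barrier of the step `c1(SC)ccc(cc1)OCc1n([c:1]([Cl:9])c(Br)n1)C.c1[n-:7]ccc1>>[n:7]1(cccc1)-[c:1]1c(nc(n1C)COc1ccc(cc1)SC)Br.[Cl-:9]`, and how long are C1-N7 and C1-Cl9 at its transition state?

The forecaster could see the structures and the two bonds that change, and it could see no computed number. In the substrate, C1 is a carbon of a five-membered ring with two nitrogen atoms. It carries Cl9 and lies between a bromine-bearing carbon and the methyl-bearing ring nitrogen. The carbon between the two ring nitrogens carries an aryloxymethyl group, and the benzene ring of that group bears a methylthio group. The pyrrolide offers N7, the anionic nitrogen of its ring. C1-N7 forms and C1-Cl9 breaks. In kind, the step is an attack of an anion on a halogen-bearing aromatic carbon.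

The forecaster reasoned that the ring would be a poor electrophile, with the lone pair of the methyl-bearing nitrogen donating into it. It thought that the imine-type nitrogen would offer only limited help with the negative charge. The forecaster judged that the bromine would give modest stabilisation of charge on the adjacent carbon. The aryloxymethyl group was thought to add a slight inductive pull. The forecaster judged the pyrrolide to be a soft, delocalised anion and thus a modest nucleophile. It expected the full cost of disrupting the ring to appear in the barrier. The forecaster reasoned that poorly stabilised charge would demand substantial carbon-nitrogen bonding at the transition state, and it expected the departure of chloride to be well under way there.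

Now the calculation. Both energies and geometries were obtained with OrbMol v2 (a neural network potential). Numbers mean gas-phase electronic energy, measured from the complex of the two partners. The overall balance of the step is a -40.8 kcal/mol reaction energy from one end of the path to the other, with the products together as one complex. For the climb, the calculation arrives at a barrier that comes to 19.2 kcal/mol. The blind guess of 24.0 kcal/mol for the barrier turned out 4.8 kcal/mol too high. Just one starting arrangement and conformer of the partners was followed.

The bonds at the transition state come next. Charges and Wiberg bond orders were computed with GFN2-xTB. The pyrrolide has given up electron density at the saddle point, and the substrate has taken up electron density at the transition state. The forming bond shows a C1-N7 bond order of 0.46 at the saddle point. Two pictures of this bond stand side by side: a C1-N7 distance of 1.40 Å at the path's end and a C1-N7 distance of 1.87 Å at the saddle point. The forecast of 1.80 Å for C1-N7 ended up 0.07 Å too short. The breaking bond shows a C1-Cl9 bond order of 0.86. Its two pictures are a C1-Cl9 distance of 1.69 Å at the reactant end and a C1-Cl9 distance of 1.81 Å at the saddle. The forecast of 2.20 Å for C1-Cl9 ended up 0.39 Å too long. The potential was built to copy ωB97M-V/def2-TZVPD. To agree with DFT on steps of this kind, the energy of the saddle point was lowered by three tenths of a kcal/mol.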